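Look at the open chain `[H]/[N:5]=[C:9](O)/[CH:6]=[CH:2]\C` before anything else, and ask what sits on the reacting atoms. N5 carries a hydrogen and is doubly bonded to C9. C9 bears the hydroxy group and is singly bonded to C6. C6 is doubly bonded to C2, and C2 carries the methyl group. Now look at the product `C[C@H:2]1[NH:5][C:9](O)=[CH:6]1`. What is new? N5 and C2, the two ends of the chain, are joined, so a four-membered ring has closed. The bond C2-N5 forms. In the drawing C9-N5 drops to a single bond, C9-C6 rises to a double bond, and C6-C2 drops to a single bond. Nothing breaks. The methyl group now stands on a stereocentre at C2, and the hydroxy group stands on a ring carbon of the new double bond.

What would you say about this step with the drawings alone? A forecaster who saw only the structures tried. The forecaster reasoned that the closure should cost energy, since the ring was thought to give up the delocalisation of the open chain. It reasoned that a climb toward such a costly product should have its top near the product side, with the ring largely made. The forecaster thought the hydroxy group would stabilise the open form and so push the barrier up somewhat. The forecaster pictured no charged intermediate as an alternative, so it expected the shift of the bonds to run in a single sweep through one transition state.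

Now walk along the computed path. Two conventions come ahead of the numbers: what follows is electronic energy at B3LYP-D3(BJ)/def2-SVP in the gas phase wherever nothing else is named, with each barrier counted from the minimum at the reactant end of the path, and bond orders are Wiberg bond orders in the IAO basis.

Where do N5 and C2 stand on the way up? Keep your eye on the distance between the two ends of the chain: at 26% of the stretch of the path in which the bonds change the electronic energy at B3LYP-D3(BJ)/def2-SVP in the gas phase is 49.0 kcal/mol above the minimum at the reactant end of the path, with C2-N5 at 2.19 Å (bond order 0.28).

How high is the top? The calculation gives a 53.7 kcal/mol barrier in electronic energy above the minimum at the reactant end of the path at B3LYP-D3(BJ)/def2-SVP in the gas phase. On the same geometry the second method yields a 53.0 kcal/mol barrier in electronic energy above the minimum at the reactant end of the path at ωB97M-V/def2-TZVP//B3LYP-D3(BJ)/def2-SVP in the gas phase. As for the height, the blind forecast of 42.0 kcal/mol for the barrier in electronic energy above the minimum at the reactant end of the path at B3LYP-D3(BJ)/def2-SVP in the gas phase came out 11.7 kcal/mol too low.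

And where along the stretch does that top lie? In the calculation, the transition state lies at 46% of the stretch of the path in which the bonds change. Regarding its position, the blind forecast that the transition state would be late does not hold: judged by how far the bond changes have come, the transition state is central.

Go on to the product end and look once again at the new ring bond and at the energy that remains there: at 97% of the stretch of the path in which the bonds change the electronic energy at B3LYP-D3(BJ)/def2-SVP in the gas phase is 31.7 kcal/mol above the minimum at the reactant end of the path, with C2-N5 at 1.67 Å (bond order 0.88).

One question is left: do the four bonds shift in a single sweep or in separate episodes? The blind forecast that the path would run in one stage holds: along the path the bonds change in one stage.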